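Start with what sits on the reacting atoms. In `CC[C:4](=[CH2:2])[CH:1]=[O:8]` the chain C2, C4, C1, O8 runs as a carbon-carbon double bond joined to an aldehyde group. C4 carries the ethyl group, C2 is a plain methylene end, C1 bears one hydrogen. The partner `C1[CH:7]=[CH:9]1` is a ring of three carbons with its double bond at C7-C9 and a methylene carbon bridging the two. Two bonds form: C2-C7 forms and O8-C9 forms. C4-C1 rises to a double bond, while C2-C4, C1-O8 and C7-C9 drop to single bonds. The result is `CC[C:4]1=[CH:1][O:8][C@@H:9]2C[C@@H:7]2[CH2:2]1`, a six-membered ring containing oxygen, fused to the surviving three-membered ring. At the transition state the reacting atoms make a ring of six atoms, and the path treated is the exo one.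

Before any number, the forecast from the structures alone. The forecaster reasoned that the ethyl group on C4 would hurt the four-atom partner's reactivity slightly. It reasoned that the cost at C4 should stay small since that atom makes no new bond. The forecaster thought the small ring would be the decisive actor, since turning its double-bond carbons into saturated centres should release energy stored in the ring. That release was expected to bring the barrier below that of an ordinary alkene, and it was expected to make the step strongly downhill. The forecaster argued that the new carbon-oxygen bond would be weaker than a carbon-carbon one, so the energy released should be somewhat reduced, but that reason is mistaken: the two kinds of single bond are typically of similar strength, and the real cost is the loss of the strong carbonyl π bond.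

Convention for these notes: barriers are counted from the separated molecules; unless something else is named they are given in electronic energy, in the gas phase, at ωB97M-V/def2-TZVP//B3LYP-D3(BJ)/def2-SVP. For the saddle point the calculation gives an 18.8 kcal/mol barrier in electronic energy above the separated molecules at ωB97M-V/def2-TZVP//B3LYP-D3(BJ)/def2-SVP in the gas phase. The blind forecast of 19.0 kcal/mol for the barrier in electronic energy above the separated molecules at ωB97M-V/def2-TZVP//B3LYP-D3(BJ)/def2-SVP in the gas phase came out 0.2 kcal/mol too high, which counts as a hit. On the thermochemistry of the whole step, the blind forecast of -38.0 kcal/mol for the reaction energy in electronic energy between the separate, relaxed molecules of the two sides at ωB97M-V/def2-TZVP//B3LYP-D3(BJ)/def2-SVP in the gas phase came out 15.3 kcal/mol too high.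

Now the kinds of energy, one after another. Zero-point energy is the vibrational energy a molecule keeps even in its lowest vibrational state. For this correction, going from electronic energy to electronic energy with zero-point energy at B3LYP-D3(BJ)/def2-SVP in the gas phase raises the barrier, counted from the separated molecules, by 1.4 kcal/mol. Next, going from electronic energy to enthalpy at B3LYP-D3(BJ)/def2-SVP in the gas phase moves the barrier, counted from the separated molecules, by 0.6 kcal/mol, which counts as about the same. The free-energy version of the same saddle point comes out as a 32.1 kcal/mol barrier in free energy (harmonic, 1 atm) above the separated molecules at ωB97M-V/def2-TZVP//B3LYP-D3(BJ)/def2-SVP in the gas phase. With the other treatment of the low modes I note a 32.5 kcal/mol barrier in free energy (low modes after Grimme, 1 atm) above the separated molecules at ωB97M-V/def2-TZVP//B3LYP-D3(BJ)/def2-SVP in the gas phase. Changing the standard state leaves a 30.3 kcal/mol barrier in free energy (harmonic, 1 M) above the separated molecules at ωB97M-V/def2-TZVP//B3LYP-D3(BJ)/def2-SVP in the gas phase.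

Last, the starting point of the count. The two partners can form a complex, and counting from there yields a 19.1 kcal/mol barrier in electronic energy above the complex of the two partners at ωB97M-V/def2-TZVP//B3LYP-D3(BJ)/def2-SVP in the gas phase.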